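Which bonds change, and between which labelled atoms, when `C[CH:2]=[N+:4]=[N-:3].C[C:6](C)=[CH2:7]>>C[C@@H:2]1[N:4]=[N:3][CH2:7][C:6]1(C)C` is read from left to right?

The step drawn here, read from left to right, is a 1,3-dipolar cycloaddition of a diazo compound to an alkene.

Two bonds have to be made: C2-C6 and N3-C7. Two double bonds give way to them: C2-N4 drops to a single bond, and C6-C7 drops to a single bond. N4-N3 is drawn as a double bond on each side of the arrow.

The diazo compound is diazoethane. Its three reacting atoms lie in a chain, C2, N4, N3. C2 carries a methyl group and one hydrogen and is doubly bonded to N4, the central nitrogen, which bears the formal positive charge. N3, the terminal nitrogen, bears the formal negative charge and has no substituent. The whole molecule is neutral.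

The alkene is isobutene. C6 carries two methyl groups, and C7 is a methylene end with two hydrogens.

The labels fix the orientation as drawn: the diazo carbon C2 meets C6, the alkene carbon with the two methyl groups, and the terminal nitrogen N3 meets the methylene end C7. At the saddle point the reacting atoms C2, N4, N3, C7 and C6 form a ring of five atoms. No hydrogen moves in this step, and the three methyl groups stay on the carbons that carry them in the reactants.

New in the product is a five-membered ring, closed by C2-C6 and N3-C7. C2 now bears its methyl group, its hydrogen, N4 and C6, and is drawn as a stereocentre of one configuration. C6 now bears four carbon neighbours, and C7 links C6 to N3. The formal charges on N4 and N3 are gone.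

B3LYP-D3(BJ)/def2-SVP for energies, geometries and harmonic frequencies alike, ideal gases at 298.15 K and 1 atm each; in this class two molecules meet at the saddle point, and barriers count from the separated molecules.

Added here are the changes in zero-point energy and thermal enthalpy and the entropy term, which is minus the temperature times the change in entropy.

In electronic energy 14.9 kcal/mol, in free energy 29.3 kcal/mol: this reaction's correction comes to +14.4 kcal/mol.

The entropy term alone comes to +13.6 kcal/mol: at the saddle point two molecules move as one unit, and free motion has turned into vibration.

Over 641 counted reactions of the class: a median of +14.4 kcal/mol, +13.4 kcal/mol to +15.5 kcal/mol for four in five; here it lies inside that range.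

Among these reactions a correction of +14.4 kcal/mol brought the electronic barrier to the one in free energy, within a margin of 1.1 kcal/mol, in at least four cases in five.

Here: 14.9 kcal/mol plus 14.4 kcal/mol makes 29.3 kcal/mol, against 29.3 kcal/mol computed: 0.0 kcal/mol apart, inside the margin.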